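What could the forecaster see, and what could it not? It saw two structures, the list of bonds that change, the level and the medium. It saw no number from the calculation: no energy, no length, no bond order. Everything it reasoned had to stand on the drawing alone. The drawing is `C/[CH:6]=[CH:2]/[CH2:7][CH2:3]/[CH:5]=[CH:8]/c1ccc(F)cc1>>C[C@@H:6]([CH:2]=[CH2:7])[C@@H:8](c1ccc(F)cc1)[CH:5]=[CH2:3]`.

The step drawn here, read from left to right, is a Cope rearrangement.

What does the drawing settle? Along the chain of the reactant, C6 carries the methyl group and is double-bonded to C2. C2 is joined to the methylene carbon C7, C7 to the methylene carbon C3, and C3 to C5. C5 is double-bonded to C8, which carries the aryl ring with its fluorine. In the product C6 and C8 are bonded to each other, and each of them carries a vinyl group: C2 and C7 on C6, C5 and C3 on C8. C6-C8 forms and C7-C3 breaks. C2-C7 rises to a double bond, and C3-C5 rises to a double bond. C6-C2 drops to a single bond, and C5-C8 drops to a single bond.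

What the drawing leaves open is how high the climb is, how long the two changing bonds are at the saddle point, and where on the path that point sits. Direction has to be known ahead of height. The forecaster reasoned that conjugation with the aryl ring would be lost on the way to the product. It reasoned that both alkenes would become less substituted. The forecaster concluded that the step would be uphill, and that this would add to the barrier. The forecaster assumed that the methyl and aryl groups would give little direct help to the forming bond, but that they would stabilize partial allylic radical character on their own halves.

And the geometry? The forecaster reasoned that groups delocalizing radical character on C6 and C8 would loosen the transition state toward a pair of interacting allyl fragments. C6-C8 should then be rather long. The forecaster expected the unsubstituted breaking bond C7-C3 to stay near an ordinary value for its kind. The forecaster thought the uphill direction would push the transition state later. It thought the loosening would stretch the forming bond. It concluded that the two effects would leave a central transition state.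

Each of these can now be put to the calculation. A word on terms comes ahead of any energy: unless something else is named, an energy here is an electronic energy at ωB97M-V/def2-TZVP on geometries from B3LYP-D3(BJ)/def2-SVP in the gas phase and a barrier is counted from the reactant at its lowest located minimum. How much does the whole step cost? The calculation arrives at a reaction energy that comes to 4.8 kcal/mol in electronic energy between the reactant and the product, each at its lowest located minimum at ωB97M-V/def2-TZVP//B3LYP-D3(BJ)/def2-SVP in the gas phase. And how high is the climb to the saddle point? The computed answer is a 39.4 kcal/mol barrier in electronic energy above the reactant at its lowest located minimum at ωB97M-V/def2-TZVP//B3LYP-D3(BJ)/def2-SVP in the gas phase. The blind forecast of 35.0 kcal/mol for the barrier in electronic energy above the reactant at its lowest located minimum at ωB97M-V/def2-TZVP//B3LYP-D3(BJ)/def2-SVP in the gas phase was 4.4 kcal/mol too low.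

What does the saddle point look like? The six reacting atoms form a ring there, and they lie in a chair. How long is the new bond once finished? The yardstick is C6-C8 measuring 1.56 Å at the product end of the path. The optimised structure has C6-C8 measuring 2.16 Å at the transition state. The forecast of 2.25 Å for C6-C8 was 0.09 Å too long, which counts as a hit.

The bond that goes needs the same two figures. It starts as C7-C3 measuring 1.55 Å at the reactant end of the path. The saddle structure has C7-C3 measuring 2.25 Å at the transition state. The forecast of 2.05 Å for C7-C3 was 0.20 Å too short. Set side by side, C7-C3 at the transition state, 2.25 Å, is longer than C6-C8, 2.16 Å.

Lengths alone leave open how far each bond has travelled, and for that a second measure has to be defined: by bond order is meant the Wiberg bond order in the IAO basis, by charge the IAO charge, at B3LYP-D3(BJ)/def2-SVP. The saddle structure carries a bond order of 0.43 for C6-C8 at the transition state and a bond order of 0.35 for C7-C3. The two bonds that end up double show a bond order of 1.53 for C2-C7 and a bond order of 1.55 for C3-C5. The two that end up single show a bond order of 1.38 for C6-C2 and a bond order of 1.34 for C5-C8.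

What do these orders come to as progress? On the forming side, C6-C8 has covered 45% of the way to its product bond order. On the breaking side, C7-C3 has covered 65% of the way to its product bond order. The two forming and breaking bonds have made 55% of their change in bond order on average. Does the path pause anywhere between its two ends? Along the path the bonds change in one stage. As for the place of the saddle point on that path, the blind forecast that the transition state would be central holds: the transition state is central.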